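`[CH:7]#[N+:4][O-:1].CC[C:3](C)=[S:6]`

A methyl group and an ethyl group sit on C3, the thiocarbonyl carbon of the step as drawn, `[CH:7]#[N+:4][O-:1].CC[C:3](C)=[S:6]>>CC[C@@:3]1(C)[O:1][N:4]=[CH:7][S:6]1`. The step drawn here, read from left to right, is a 1,3-dipolar cycloaddition of a nitrile oxide to a thiocarbonyl group. S6 is double-bonded to C3 and carries nothing else. In the nitrile oxide, C7 carries one hydrogen and is triple-bonded to N4; N4 bears a formal positive charge and O1, bound to it, a formal negative charge. The product is a neutral five-membered ring made of C3, O1, N4, C7 and S6. Two bonds are new there: C7-S6 forms between the nitrile carbon and sulfur, and O1-C3 forms between oxygen and the thiocarbonyl carbon. No bond is gone outright, but S6-C3 drops to a single bond and C7-N4 drops to a double bond. C3 is a stereocentre in the product, drawn with one configuration.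

By reaction energy is meant the difference between the separate, relaxed molecules of the two sides; one set of geometries, optimised at B3LYP-D3(BJ)/def2-SVP, serves both levels; electronic energies in the gas phase are used throughout. This step's reaction energy is -42.2 kcal/mol at B3LYP-D3(BJ)/def2-SVP and -39.5 kcal/mol at B3LYP-D3(BJ)/def2-TZVP: a shift of +2.7 kcal/mol. For this class (71 counted steps), shifts run from +1.0 kcal/mol to +3.2 kcal/mol in eight cases of ten, with a median of +2.3 kcal/mol; this step, one of those counted, lies inside that span. On a further step of the class, its reaction energy at B3LYP-D3(BJ)/def2-SVP plus 2.3 kcal/mol stands for the one at B3LYP-D3(BJ)/def2-TZVP, give or take 1.3 kcal/mol, that span's farthest reach from its median; the margin tells how well the one level can stand in for the other in this class, not how accurate either is. Applied to this step, the rule turns -42.2 kcal/mol into -39.9 kcal/mol (plus 2.3 kcal/mol); the value computed at B3LYP-D3(BJ)/def2-TZVP is -39.5 kcal/mol, 0.4 kcal/mol away, inside the margin.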